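What does replacing a cyanomethyl group by an acetoxymethyl group do to the barrier of the addition of nitrous oxide to a ring double bond, and what can be said of the two transition states?

In the alkene `N#CC[C:6]1=[CH:2]CCCC1`, a six-membered ring, C6 carries the cyanomethyl group and its neighbour C2 carries a hydrogen. In the second alkene, `CC(=O)OC[C:6]1=[CH:2]CCCC1`, C6 carries the acetoxymethyl group and nothing else is altered. The partner of both is `[N-:5]=[N+:1]=[O:9]`. The reaction as drawn is `[N-:5]=[N+:1]=[O:9].N#CC[C:6]1=[CH:2]CCCC1>>N#CC[C@:6]12CCCC[C@H:2]1[O:9][N:1]=[N:5]2`. O9-C2 forms, N5-C6 forms, and C2-C6 and N1-O9 drop to single bonds, which closes a five-membered ring fused to the six-membered one. The varied group therefore sits on an atom that takes up a new bond, and the cyano group or the ester oxygen stands one methylene away from that atom.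

From these structures the forecaster reasoned that the group would act inductively through the methylene. It reasoned that nitrous oxide would depend on density donated by the double bond. The forecaster argued that any pull of density away from the double bond should raise the barrier. The forecaster judged the cyano group to be the stronger acceptor of the two. The cyanomethyl alkene should be the poorer partner, and its transition state should be the higher one. The forecaster pictured the ester carbonyl oxygen near the central nitrogen as a further attractive contact. The forecaster expected a real difference, with the acetoxymethyl member lower.

Energies are given in electronic energy at ωB97M-V/def2-TZVP//B3LYP-D3(BJ)/def2-SVP in the gas phase and a barrier is counted from the separated molecules, unless something else is named. Turning to the two barriers, the blind forecast that the acetoxymethyl member would have the lower barrier holds: the barrier in electronic energy above the separated molecules at ωB97M-V/def2-TZVP//B3LYP-D3(BJ)/def2-SVP in the gas phase for the acetoxymethyl member, 29.2 kcal/mol, is lower than that for the cyanomethyl member, 30.4 kcal/mol. The blind forecast of 1.0 kcal/mol for the gap by which the acetoxymethyl member would lie below the other, both barriers taken in electronic energy above the separated molecules at ωB97M-V/def2-TZVP//B3LYP-D3(BJ)/def2-SVP in the gas phase, came out 0.2 kcal/mol too small, which counts as a hit. As computed, the barrier in electronic energy above the separated molecules at ωB97M-V/def2-TZVP//B3LYP-D3(BJ)/def2-SVP in the gas phase of the acetoxymethyl member lies 1.2 kcal/mol below that of the cyanomethyl member.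

What of the transition states? In each member the reacting atoms form a ring of five atoms. The bond orders are of Wiberg's kind, in the IAO basis and the charges are IAO charges, at B3LYP-D3(BJ)/def2-SVP. The varied group stands on C6, and the questions go to N5-C6 and to its partner O9-C2. For these forming bonds and the atoms around them, the two members are about the same in the mean share of their change in bond order that the two forming bonds have made, the charge on O9, the charge on N5, the charge on C2 and the synchronicity, all at the transition state. Along the reaction path, the transition state is central in both members. For the atom that carries the group, the calculation has C6 with a charge of 0.03 e at the transition state of the cyanomethyl member beside C6 with a charge of 0.01 e at the transition state of the acetoxymethyl member.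

The step ends in the fused products, `N#CC[C@]12CCCC[C@H]1ON=N2` and `CC(=O)OC[C@]12CCCC[C@H]1ON=N2`. For these two ends of the path, the reaction energy in electronic energy between the separate, relaxed molecules of the two sides at ωB97M-V/def2-TZVP//B3LYP-D3(BJ)/def2-SVP in the gas phase for the acetoxymethyl member, -13.2 kcal/mol, is lower than that for the cyanomethyl member, -11.7 kcal/mol. One pair of barriers remains: the barrier in electronic energy above the separated molecules at B3LYP-D3(BJ)/def2-SVP in the gas phase for the acetoxymethyl member, 23.2 kcal/mol, is lower than that for the cyanomethyl member, 24.7 kcal/mol.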